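`COC(=O)N[C:1](/[CH:2]=[CH:6]\[CH:7]=[CH2:5])=[CH2:8]>>COC(=O)N[C:1]1=[CH:2][CH:6]=[CH:7][CH2:5][CH2:8]1`

`c1ccc(O[C:1](/[CH:2]=[CH:6]\[CH:7]=[CH2:5])=[CH2:8])cc1>>c1ccc(O[C:1]2=[CH:2][CH:6]=[CH:7][CH2:5][CH2:8]2)cc1`

One class holds both reactions shown: taken from left to right as drawn, either one is a 6 pi electrocyclic ring closure.

Both reactions share one carbon framework: six labelled atoms, joined in the sequence C8, C1, C2, C6, C7, C5, with a single group on C1. On the left-hand side of each reaction this framework is an open chain with methylene ends at C8 and C5. On the right-hand side the same six atoms form a six-membered ring. The right-hand side has a new bond that the left-hand side lacks: C5-C8 forms and closes the ring. C2-C1 rises to a double bond, and so does C7-C6. The double bonds drawn at C1-C8, C6-C2 and C5-C7 are gone: each of these drops to a single bond. The one change from member to member is the group on C1. In the methoxycarbonylamino member, C1 bears the nitrogen of that group, and the nitrogen carries one hydrogen and the methoxycarbonyl unit. In the phenoxy member, C1 bears an oxygen that links it to the phenyl ring. On both sides of each reaction, the group therefore sits directly on an atom whose bonds change, and next to C8, one end of the new bond.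

Structures are not part of the comparison: reactants and products are the gas-phase ones in both media; for both members the reaction energy is taken between the reactant and the product, each at its lowest located minimum, right-hand side less left-hand side; neither the kind of energy nor the level changes: each number is an electronic reaction energy at B3LYP-D3(BJ)/def2-SVP; which member has the lower, that is the more negative, reaction energy is said only for differences above 1.0 kcal/mol.

The methoxycarbonylamino member has a reaction energy of -21.2 kcal/mol in the gas phase, the phenoxy member one of -19.0 kcal/mol; the difference comes to 2.2 kcal/mol, and the lower value belongs to the methoxycarbonylamino member.

The methoxycarbonylamino member's reaction energy in a conductor-like polarizable continuum model of acetonitrile amounts to -21.7 kcal/mol, the phenoxy member's to -18.7 kcal/mol: a difference of 3.0 kcal/mol, and the methoxycarbonylamino member lies lower.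

The difference, the phenoxy member's reaction energy less the methoxycarbonylamino member's, is itself a reaction energy: that of a formal exchange, the phenoxy member's reaction run forwards and the methoxycarbonylamino member's run backwards.

The methoxycarbonylamino member's reaction energy shifts by -0.5 kcal/mol between the gas phase and the conductor-like model of acetonitrile; the phenoxy member's shifts by +0.3 kcal/mol; the difference was +2.2 kcal/mol and becomes +3.0 kcal/mol: a change of 0.8 kcal/mol.

From 88 reactions of this class 108 pairs were formed and counted: the median shift of a reaction energy is 0.4 kcal/mol in size, the median change of a difference 0.2 kcal/mol; eight in ten differences change by 0.6 kcal/mol or less; a lower member can be named in the gas phase in 81 pairs: in the conductor-like model of acetonitrile the same member is lower in 73, the other in none, and the call is too close in 8; this pair is part of that count.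

If the pair is a new one of this class, estimate the difference in the conductor-like model of acetonitrile by the one in the gas phase; eight times out of ten the two lie within 0.6 kcal/mol; of the 81 ranked pairs the ranking survives in 73; single reaction energies are shifted at least twice as much, 0.4 kcal/mol against 0.2 kcal/mol in the median; agreement between the two settings is counted; the accuracy of the continuum model is a separate matter.

The rule, applied to this pair, misses by 0.8 kcal/mol, outside the 0.6 kcal/mol allowed; and the methoxycarbonylamino member keeps the lower reaction energy from the gas phase to the conductor-like model of acetonitrile.

How often such an estimate holds was counted on some computed cases of the class; for further cases it may hold less often.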